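`CC(C)[C:6]#[N+:8][O-:3].FC(F)(F)[C:7]#[CH:9]>>CC(C)[c:6]1[n:8][o:3][cH:9][c:7]1C(F)(F)F`

`Fc1ccc([C:6]#[N+:8][O-:3])cc1.FC(F)(F)[C:7]#[CH:9]>>Fc1ccc(-[c:6]2[n:8][o:3][cH:9][c:7]2C(F)(F)F)cc1`

The pair shown is made of two reactions of a single class: each time, from left to right as drawn, a 1,3-dipolar cycloaddition of a nitrile oxide to an alkyne.

The single change between the two structures is one group: the isopropyl member has an isopropyl group where the 4-fluorophenyl member has a 4-fluorophenyl group. The isopropyl group is attached through its central carbon, and the 4-fluorophenyl group through a ring carbon para to the fluorine. The left-hand side of each member holds two separate molecules. One is the nitrile oxide, with the chain C6, N8, O3, a triple bond C6-N8, a formal positive charge on N8 and a formal negative charge on O3. The other, common to both members, is the alkyne: C7 bears the trifluoromethyl group, C9 bears a hydrogen, and C7-C9 is a triple bond. The right-hand side of each member holds one molecule, with a five-membered ring of C6, N8, O3, C9 and C7. In both members two bonds form, C6-C7 and O3-C9. The two triple bonds are gone: C6-N8 and C7-C9 are each drawn as a double bond in the ring. The formal charges on N8 and O3 are gone as well. No pair of atoms bonded on the left-hand side is parted on the right-hand side. The changed group sits directly on C6 on each side, an atom whose bonds change: on the left-hand side C6 links it to the triple bond to N8, and on the right-hand side to the ring.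

The same structures, those optimised at B3LYP-D3(BJ)/def2-SVP, are used at both levels; one definition serves both members: right-hand side less left-hand side, taken between the separate, relaxed molecules of the two sides; two reaction energies within 1.0 kcal/mol of each other are too close to call; otherwise the more negative one is named as the lower; gas phase and electronic energy are common to the four reaction energies.

Taken at B3LYP-D3(BJ)/def2-SVP, the reaction energy is -88.0 kcal/mol in the isopropyl member's case and -86.0 kcal/mol in the 4-fluorophenyl member's; the isopropyl member's reaction energy is the lower of the two, by 2.0 kcal/mol.

At ωB97M-V/def2-TZVP the reaction energy of the isopropyl member is -89.6 kcal/mol and that of the 4-fluorophenyl member -88.9 kcal/mol; with a difference of 0.7 kcal/mol no lower member is named.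

The 4-fluorophenyl member's reaction energy less the isopropyl member's equals the energy of an exchange on paper, in which the 4-fluorophenyl member's reaction runs forwards and the isopropyl member's backwards.

The isopropyl member's reaction energy shifts by -1.6 kcal/mol between B3LYP-D3(BJ)/def2-SVP and ωB97M-V/def2-TZVP; the 4-fluorophenyl member's shifts by -2.9 kcal/mol; the difference reads +2.0 kcal/mol at B3LYP-D3(BJ)/def2-SVP and +0.7 kcal/mol at ωB97M-V/def2-TZVP and so changes by 1.3 kcal/mol.

In this class, where 245 pairs of 172 reactions are counted, 0.5 kcal/mol is the median size of a difference's change, 3.2 kcal/mol that of a reaction energy's shift; in eight pairs out of ten the change is 1.1 kcal/mol or less; for the 156 pairs that can be ranked at B3LYP-D3(BJ)/def2-SVP, the ranking at ωB97M-V/def2-TZVP is the same in 135, reversed in none and too close to call in 21; this pair is one of the pairs counted for the class.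

For a pair of the class that was not counted, the difference at ωB97M-V/def2-TZVP can be put equal to the one at B3LYP-D3(BJ)/def2-SVP, a rule that is off by 1.1 kcal/mol or less eight times out of ten; the ranking is kept in 135 of 156 ranked pairs; a difference changes by 0.5 kcal/mol in the median, a reaction energy on its own shifts by 3.2 kcal/mol: at least twice as much; the accuracy of either level is not what these counts test.

This pair: a change of 1.3 kcal/mol in the difference, outside the 1.1 kcal/mol that covers eight pairs in ten; and a ranking is possible at B3LYP-D3(BJ)/def2-SVP (the isopropyl member lower) but not at ωB97M-V/def2-TZVP.

How often such an estimate holds was counted on some computed cases of the class; for further cases it may hold less often.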